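The bonds to be made in `c1ccc([CH:5]=[N+:7]=[N-:8])cc1.CC(=O)[C:3]#[CH:2]>>CC(=O)[C:3]1=[CH:2][C@@H:5](c2ccccc2)[N:7]=[N:8]1` are C5-C2 and N8-C3. Of the bonds already there, C5-N7 drops from a double to a single bond and C2-C3 drops from a triple to a double bond, and each of these pairs of atoms stays joined. As drawn, from left to right, this step is a 1,3-dipolar cycloaddition of a diazo compound to an alkyne.

What does the diazo compound bring to the step? In `c1ccc([CH:5]=[N+:7]=[N-:8])cc1`, C5 bears one hydrogen and a phenyl ring and stands doubly bonded to N7. N7 carries the formal positive charge. N8, the terminal atom of the chain, carries the formal negative charge.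

What does the alkyne bring? In `CC(=O)[C:3]#[CH:2]`, C2 is the terminal carbon of the triple bond and bears one hydrogen. C3 is the inner carbon and bears the acetyl group, a carbonyl carbon with a methyl group on it.

Which end meets which? C5 bonds to C2, the alkyne carbon with the hydrogen. N8 bonds to C3, the alkyne carbon with the acetyl group. At the saddle point the reacting atoms C5, C2, C3, N8 and N7 form a ring of five atoms.

What of the link between the two nitrogens? Both drawings show a double bond between N7 and N8.

What is new in the product? `CC(=O)[C:3]1=[CH:2][C@@H:5](c2ccccc2)[N:7]=[N:8]1` holds a five-membered ring of three carbons and two nitrogens, and its formal charges are gone. C5 now bears its hydrogen, its phenyl ring, C2 and N7, and is drawn as a stereocentre. C3 bears the acetyl group and N8, and stands doubly bonded to C2, which bears its hydrogen.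

Geometries from B3LYP-D3(BJ)/def2-SVP; on them electronic energies in the gas phase, barriers from the separated molecules. Between B3LYP-D3(BJ)/def2-SVP and B3LYP-D3(BJ)/def2-TZVP this step's barrier moves by +1.6 kcal/mol: from 7.4 kcal/mol to 9.0 kcal/mol. Eight of ten of the 226 steps of its class computed alike show a move between +1.8 kcal/mol and +4.6 kcal/mol, with a median of +2.8 kcal/mol: this step lies under the lower end of that span. Add the class's median to a barrier at B3LYP-D3(BJ)/def2-SVP: in eight of ten or more of these steps the sum lay within 1.8 kcal/mol of the barrier at B3LYP-D3(BJ)/def2-TZVP; on a next step of the class allow for as much. On this step itself 7.4 kcal/mol with the median added gives 10.2 kcal/mol, 1.2 kcal/mol from the 9.0 kcal/mol at B3LYP-D3(BJ)/def2-TZVP: within that allowance.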